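Notes on one step, starting from what sits on the reacting atoms in `N[C:6](=O)[N:7](O)N[CH:3]=[O:5]>>N[C:6](=O)[O:5][CH:3]1N[N:7]1O`: N7 carries a hydroxyl group, the carbonyl carbon C6 and a nitrogen with one hydrogen, and that linking nitrogen leads on to the formyl carbon C3, doubly bonded to O5. This step takes one open-chain molecule to one molecule with a ring. The steps of its class are taken from two public data sets and computed anew: those in which the same pattern of bonds between the same elements forms, breaks and changes in order.

The reactant has two carbonyl groups, one at each end of a pair of singly bonded nitrogens. C6 bears an amino group and its own doubly bonded oxygen besides N7, and neither of these two takes part in the change. C3 bears a hydrogen besides O5 and the linking nitrogen. Reactant and product are neutral and have the same atoms, so this is a rearrangement of one molecule, with nothing lost or gained. No hydrogen changes its atom, and the bond between the two nitrogens stays.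

Two bonds form and one breaks: N7-C3 forms, C6-O5 forms, N7-C6 breaks. C3-O5 drops to a single bond. The carbonyl unit of C6 thereby changes partner, from N7 to O5. At the saddle point the reacting atoms N7, C3, O5 and C6 form a ring of four atoms, each joined to the next by a bond that changes in this step.

New in the product `N[C:6](=O)[O:5][CH:3]1N[N:7]1O` is a three-membered ring of two nitrogens and one carbon. C3 now bears a hydrogen, O5 and both ring nitrogens, and O5 links C3 to C6.

The geometries come from B3LYP-D3(BJ)/def2-SVP; the barriers, electronic energies in the gas phase, count from the minimum at the reactant end of the path. 74.7 kcal/mol at B3LYP/def2-SVP, 74.0 kcal/mol at B3LYP-D3(BJ)/def2-SVP: this step's barrier moves by -0.7 kcal/mol between the two. In its class, 96 steps computed alike, the same change comes to -0.3 kcal/mol in the median and to between -1.0 kcal/mol and +0.2 kcal/mol in eight of ten: this step lies inside that span. Between B3LYP/def2-SVP and B3LYP-D3(BJ)/def2-SVP the class's median move is small, -0.3 kcal/mol: on a next step of this class computed alike it is the allowance that counts: 0.7 kcal/mol around the barrier at B3LYP/def2-SVP with the median added, as in eight of ten or more of these steps. For this step the sum is 74.4 kcal/mol and the barrier at B3LYP-D3(BJ)/def2-SVP 74.0 kcal/mol: 0.4 kcal/mol apart, within the allowance; with nothing added the two barriers lie 0.7 kcal/mol apart; this step is one of the 96 steps counted.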